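Student: How close can somebody come to the transition state of this rearrangement when only the drawings are at hand?

Let us begin with what the forecaster could see, and what was hidden. It had the two structures. The reactant is `[H]/[N:5]=[CH:6]/[O:2][CH:4]1[CH2:7][CH2:3]1`. The product is `[NH:5]([CH:6]=[O:2])[CH2:7][CH:4]=[CH2:3]`. It also had the list of bonds that change, the method and the medium. It had no energy, no distance and no bond order. Everything it said had to be reasoned out of the drawings.

Read those drawings yourself before we go on. In the reactant O2 links the imine carbon C6 to C4, and C4 is one corner of a three-membered ring whose other corners are C7 and C3. In the product the nitrogen carries an allyl chain and C6 has become a formyl carbon. Three things must therefore happen at single bonds. N5-C7 forms. C7-C3 breaks, which opens the small ring. O2-C4 breaks, which frees the oxygen from the ring carbon. Around these, C4-C3 rises to a double bond, C6-O2 rises to a double bond, and N5-C6 drops to a single bond. The reacting atoms N5, C6, O2, C4, C3 and C7 close a ring of six atoms at the transition state.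

Now the forecast. The forecaster reasoned that two single bonds would have to stretch while only one new bond forms. It expected the two new double bonds to repay that cost only towards the end of the motion. It thought that no group on the reacting atoms would offer polar help beyond the lone pair on oxygen. On the barrier it therefore expected a thermally demanding process. For the geometry, the forecaster judged nitrogen to be a weak nucleophile, so it expected N5-C7 to be still long at the saddle point. It expected O2-C4 to be strongly stretched, since it thought that this cleavage would be needed to give C4 the allylic character that opens the ring. The forecaster argued that bond breaking would run ahead of bond formation, and that the drive towards the amide would pull the structure back towards the reactant. Weighing these two pulls, it guessed a central transition state.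

What does the calculation give? Start with distances. The saddle point shows 2.14 Å for N5-C7 and 2.14 Å for C7-C3 and 1.70 Å for O2-C4 at the transition state. For scale, the reactant has O2-C4 measuring 1.41 Å at the reactant end of the path and C7-C3 measuring 1.52 Å, and the new bond ends as N5-C7 measuring 1.46 Å at the product end of the path.

Lengths tell only part of it, and for the rest a convention is needed: charges are IAO charges and bond orders are Wiberg bond orders in the IAO basis. The calculation finds that N5-C7 has made 31% of its change in bond order at the transition state, that C7-C3 has made 55% of its change in bond order, and that O2-C4 has made 41% of its change in bond order. Over the set, the three forming and breaking bonds have made 42% of their change in bond order on average. As for the ring bond and the new bond to nitrogen, along the path C7-C3 changes before N5-C7. As for the shape of the motion, the path runs in one stage, with a synchronicity of 0.85 at the transition state.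

Now the question of height can be asked, and it too needs a convention: unless something else is named, an energy here is an electronic energy at B3LYP-D3(BJ)/def2-SVP in the gas phase, and a barrier is counted from the minimum at the reactant end of the path. The calculation gives a barrier of 53.3 kcal/mol in electronic energy above the minimum at the reactant end of the path at B3LYP-D3(BJ)/def2-SVP in the gas phase. From end to end it gives a reaction energy of -23.8 kcal/mol in electronic energy between the minima at the two ends of the path at B3LYP-D3(BJ)/def2-SVP in the gas phase.

So we can go through the guesses one by one. On the height of the climb, the blind forecast of 44.0 kcal/mol for the barrier in electronic energy above the minimum at the reactant end of the path at B3LYP-D3(BJ)/def2-SVP in the gas phase came out 9.3 kcal/mol too low. On the bond to nitrogen, the blind forecast of 2.20 Å for N5-C7 at the transition state came out 0.06 Å too long, which counts as a hit. On the bond from oxygen to the ring carbon, the forecast of 2.00 Å for O2-C4 came out 0.30 Å too long. On where the saddle point lies along the path, the blind forecast that the transition state would be central holds: this is a central transition state.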